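`CC[C:9](C)=[N+:3]=[N-:5].C[C:6]#[C:1]Br>>CC[C@@:9]1(C)[N:3]=[N:5][C:6](C)=[C:1]1Br`

`COC(=O)[C:9](C)=[N+:3]=[N-:5].C[C:6]#[C:1]Br>>COC(=O)[C@@:9]1(C)[N:3]=[N:5][C:6](C)=[C:1]1Br`

Taken from left to right as drawn, the one reaction is a 1,3-dipolar cycloaddition of a diazo compound to an alkyne and so is the other.

Both reactions start from the same alkyne, with C1 and C6 joined by a triple bond, bromine on C1 and a methyl group on C6. Its partner on the left-hand side is a diazo compound in each case, with the chain C9, N3, N5 and a methyl group on C9. The one group that changes is the other substituent on C9: the ethyl member has an ethyl group there, and the methoxycarbonyl member has an ester group, attached through its carbonyl carbon. On the right-hand side each reaction has a single molecule, a five-membered ring made of C9, N3, N5, C6 and C1. Two bonds are new in both products: C9-C1 forms and N5-C6 forms. No bond breaks outright as drawn. C9-N3 drops to a single bond, C1-C6 is a double bond on the right-hand side, and the formal charges on N3 and N5 are gone. The changed group sits directly on C9 on both sides, an atom whose bonds change. In the ring, C9 is bonded to both C1 and N3.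

Two reaction energies within 1.0 kcal/mol of each other are too close to call; otherwise the more negative one is named as the lower; what is compared throughout is the electronic reaction energy in the gas phase; one definition serves both members: right-hand side less left-hand side, taken between the separate, relaxed molecules of the two sides; the four numbers rest on the structures optimised at B3LYP-D3(BJ)/def2-SVP.

Taken at B3LYP-D3(BJ)/def2-SVP, the reaction energy is -63.3 kcal/mol in the ethyl member's case and -51.2 kcal/mol in the methoxycarbonyl member's; the ethyl member's reaction energy is the lower of the two, by 12.1 kcal/mol.

The reaction energies at B3LYP-D3(BJ)/def2-TZVP are -58.9 kcal/mol (the ethyl member) and -46.1 kcal/mol (the methoxycarbonyl member); the difference comes to 12.8 kcal/mol, and the lower value belongs to the ethyl member.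

The methoxycarbonyl member's reaction energy less the ethyl member's equals the energy of an exchange on paper, in which the methoxycarbonyl member's reaction runs forwards and the ethyl member's backwards.

As the level changes, the ethyl member's reaction energy shifts by +4.4 kcal/mol, the methoxycarbonyl member's by +5.1 kcal/mol; that takes the difference from +12.1 kcal/mol to +12.8 kcal/mol: a change of 0.7 kcal/mol.

The count for this class covers 329 pairs built from 315 reactions: by size, reaction energies shift by 5.2 kcal/mol in the median and differences change by 0.6 kcal/mol; eight in ten differences change by no more than 1.2 kcal/mol; ranking is possible at B3LYP-D3(BJ)/def2-SVP for 261 pairs: at B3LYP-D3(BJ)/def2-TZVP the ranking comes out the same in 228, opposite in 3, too close to call in 30; that count includes this pair.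

Looking ahead to the next pair of this class, the difference at B3LYP-D3(BJ)/def2-SVP is kept as the estimate at B3LYP-D3(BJ)/def2-TZVP, with 1.2 kcal/mol either way covering eight cases out of ten; in 228 of the 261 ranked pairs the lower member stays the same; for a single reaction energy the median shift is 5.2 kcal/mol, two times the difference's 0.6 kcal/mol or more; agreement between the two settings is counted; the accuracy of either level is a separate matter.

The rule, applied to this pair, misses by 0.7 kcal/mol, within the 1.2 kcal/mol allowed; and the ethyl member keeps the lower reaction energy from B3LYP-D3(BJ)/def2-SVP to B3LYP-D3(BJ)/def2-TZVP.

How often such an estimate holds was counted on some computed cases of the class; for further cases it may hold less often.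

With the geometries unchanged, a better level, ωB97M-V/def2-TZVP, gives reaction energies of -67.2 kcal/mol for the ethyl member and -54.8 kcal/mol for the methoxycarbonyl member.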